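The bonds to be made and broken are read from the labelled reaction `CC(C)(C)[C@@H:1]1[CH2:9][C:8](=O)[CH2:3]1>>CC(C)(C)[CH:1]=[CH2:3].O=[C:8]=[CH2:9]`. As drawn, from left to right, this step is a [2+2] cycloreversion of a cyclobutanone to a ketene and an alkene. The reactant `CC(C)(C)[CH:1]1[CH2:9][C:8](=O)[CH2:3]1` is a four-membered ring running C1, C9, C8, C3 and back to C1. C8 is the carbonyl carbon, C9 and C3 are methylene carbons, and C1 carries one hydrogen and a tert-butyl group, the only substituent on the ring. Two ring bonds break, C9-C1 and C3-C8, and they stand opposite each other in the ring. C1-C3 rises to a double bond in the alkene `[CH2:3]=[CH:1]C(C)(C)C`, where C1 is now a vinylic carbon bearing the tert-butyl group and C3 a methylene end. C9-C8 rises to a double bond in the ketene `[CH2:9]=[C:8]=O`, where C8 now bears two double bonds, one to oxygen and one to the methylene end C9. Electronic energies in the gas phase, barriers from the reactant at its lowest located minimum; both levels on geometries from B3LYP-D3(BJ)/def2-SVP. This step's barrier is 50.8 kcal/mol at B3LYP/def2-SVP and 50.4 kcal/mol at B3LYP-D3(BJ)/def2-SVP: it moves by -0.4 kcal/mol. Among the 44 steps of its class computed alike the median move is -0.8 kcal/mol; between -1.3 kcal/mol and -0.3 kcal/mol lie eight of ten: this step lies inside that span. In eight of ten or more of these steps the class's median, added to the barrier at B3LYP/def2-SVP, gave the barrier at B3LYP-D3(BJ)/def2-SVP to within 0.5 kcal/mol: on a next step of the class computed alike allow for that much. This step's own barriers, 50.8 kcal/mol at B3LYP/def2-SVP and 50.4 kcal/mol at B3LYP-D3(BJ)/def2-SVP, differ by 0.4 kcal/mol; with the median added the sum reads 50.0 kcal/mol and misses by 0.4 kcal/mol: within the allowance. This step is itself among the 44 steps counted.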